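Look first at which groups sit on the reacting carbons in `COC(=O)[c:4]1c(=O)o[cH:6][cH:8][cH:1]1.C[C:7](C=O)=[CH2:3]>>COC(=O)[C@:4]12C(=O)O[C@H:6]([CH:8]=[CH:1]1)[CH2:3][C@:7]2(C)C=O`. The step drawn here, read from left to right, is a Diels-Alder reaction of a 2-pyrone with an alkene. The pyrone `COC(=O)[c:4]1[cH:1][cH:8][cH:6]oc1=O` is a six-membered ring of five carbons and one oxygen, with a lactone carbonyl in the ring. C4 carries a methyl ester and stands directly next to that lactone carbonyl. At the other end of the diene, C6 carries a hydrogen and is bonded to the ring oxygen. Between them lie C1 and C8, each with one hydrogen and no other group. The alkene `[CH2:3]=[C:7](C)C=O` has two distinct ends. C7 carries a methyl group and an aldehyde group, while C3 is a plain methylene end with two hydrogens. The ester-bearing C4 meets the substituted C7, and C4-C7 is a new bond. C6 meets the methylene end, and C6-C3 is a new bond. Within the pyrone, C4-C1 drops to a single bond and C8-C6 drops to a single bond, while C1-C8 rises to a double bond. On the alkene side, C7-C3 drops to a single bond. The product `COC(=O)[C@:4]12[CH:1]=[CH:8][C@H:6]([CH2:3][C@:7]1(C)C=O)OC2=O` has a new six-membered carbon ring made of C4, C7, C3, C6, C8 and C1, and the lactone carbonyl and ring oxygen now span C4 and C6 as a two-atom bridge. C4 and C7 are now neighbouring carbons that bear no hydrogen, and C6 keeps its hydrogen and its oxygen. Electronic energies in the gas phase, barriers from the separated molecules; both levels on geometries from B3LYP-D3(BJ)/def2-SVP. This step's barrier reads 10.7 kcal/mol at B3LYP-D3(BJ)/def2-SVP and 17.3 kcal/mol at ωB97M-V/def2-TZVP, a move by +6.6 kcal/mol. The 36 steps of its class computed alike show +4.8 kcal/mol in the median for that change, eight of ten between +3.9 kcal/mol and +6.6 kcal/mol: this step lies at the upper edge of that span. A next step of this class computed alike: its barrier at B3LYP-D3(BJ)/def2-SVP plus the class's median, give or take 1.8 kcal/mol, is what to expect at ωB97M-V/def2-TZVP: it held in eight of ten or more of these steps. For this step the sum is 15.5 kcal/mol and the barrier at ωB97M-V/def2-TZVP 17.3 kcal/mol: 1.8 kcal/mol apart, within the allowance; without the median added the miss is 6.6 kcal/mol; this step is one of the 36 steps counted.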